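Structures first. Both reactants, `CC(=O)c1ccc([C:4]2=[C:6](Cl)[C:5](=[O:8])[C:1](=[O:9])[O:10]2)cc1` and `CC(C)(C)O[C:4]1=[C:6](Cl)[C:5](=[O:8])[C:1](=[O:9])[O:10]1`, are five-membered rings. Each carries a chlorine on C6 and carbonyls at C5 and C1. Labelled, the 4-acetylphenyl case runs `CC(=O)c1ccc([C:4]2=[C:6](Cl)[C:5](=[O:8])[C:1](=[O:9])[O:10]2)cc1>>CC(=O)c1ccc([C:4]([C:6](Cl)=[C:5]=[O:8])=[O:10])cc1.[C-:1]#[O+:9]`, and the tert-butoxy case keeps the same labels. The one change is the group on C4, and C4 is itself a reacting atom: O10-C4 rises to a double bond and C6-C4 drops to a single bond. O10-C1 and C1-C5 break, C1 leaves with O9 as carbon monoxide, C1-O9 rises to a triple bond, and C5-C6 rises to a double bond. The tert-butoxy group is bound to C4 through oxygen, the 4-acetylphenyl group through a ring carbon, with its acetyl para on that ring.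

From these structures the forecaster reasoned that the tert-butoxy oxygen would push electrons into the growing O10-C4 double bond. It expected any positive character at C4 to be relieved by that oxygen. It also expected the ester carbonyl of the product to be strongly stabilised and the transition state to share in this. The forecaster thought that the para acetyl group would drain the aryl ring and leave C4 with less help. It concluded that the tert-butoxy member would have the lower barrier, and it guessed a size for the gap.

Unless something else is named, an energy here is an electronic energy at ωB97M-V/def2-TZVP on geometries from B3LYP-D3(BJ)/def2-SVP in the gas phase, and a barrier is counted from the reactant at its lowest located minimum. The blind forecast that the tert-butoxy member would have the lower barrier holds: the barrier in electronic energy above the reactant at its lowest located minimum at ωB97M-V/def2-TZVP//B3LYP-D3(BJ)/def2-SVP in the gas phase for the 4-acetylphenyl member, 32.6 kcal/mol, is higher than that for the tert-butoxy member, 20.9 kcal/mol. Concerning the size of the gap, the blind forecast of 3.0 kcal/mol for the gap by which the tert-butoxy member would lie below the other, both barriers taken in electronic energy above the reactant at its lowest located minimum at ωB97M-V/def2-TZVP//B3LYP-D3(BJ)/def2-SVP in the gas phase, came out 8.7 kcal/mol too small. In one line, the barrier in electronic energy above the reactant at its lowest located minimum at ωB97M-V/def2-TZVP//B3LYP-D3(BJ)/def2-SVP in the gas phase of the tert-butoxy member lies 11.7 kcal/mol below that of the 4-acetylphenyl member.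

Now the transition states, one bond at a time. The bond orders are of Wiberg's kind, in the IAO basis, at B3LYP-D3(BJ)/def2-SVP. The group sits on C4, and O10 is bonded to C4. The bond to ask about next is O10-C1. Here at the transition state of the 4-acetylphenyl member, O10-C1 is further along than C1-C5, and at the transition state of the tert-butoxy member, O10-C1 is further along than C1-C5. The two members are about the same in the share of its change in bond order that O10-C1 has made and the synchronicity, all at the transition state.

Then comes C1-C5, the other bond to C1. The share of its change in bond order that C1-C5 has made at the transition state of the tert-butoxy member, 58%, is smaller than that at the transition state of the 4-acetylphenyl member, 66%. On average the two breaking bonds stand at 74% of their change in bond order at the transition state of the 4-acetylphenyl member, while on average the two breaking bonds stand at 69% of their change in bond order at the transition state of the tert-butoxy member. The transition state is late in both members.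

Where does each step end? The 4-acetylphenyl member ends as the product `CC(=O)c1ccc(C(=O)C(Cl)=C=O)cc1`, the tert-butoxy member as the product `CC(C)(C)OC(=O)C(Cl)=C=O`, each beside carbon monoxide. The reaction energy in electronic energy between the separate, relaxed molecules of the two sides at ωB97M-V/def2-TZVP//B3LYP-D3(BJ)/def2-SVP in the gas phase for the tert-butoxy member, 7.3 kcal/mol, is lower than that for the 4-acetylphenyl member, 20.1 kcal/mol.

Back at the barriers, the barrier in electronic energy above the reactant at its lowest located minimum at B3LYP-D3(BJ)/def2-SVP in the gas phase for the tert-butoxy member, 21.5 kcal/mol, is lower than that for the 4-acetylphenyl member, 35.0 kcal/mol.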